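`C[CH:1]=[N+:9]=[N-:8].NC(=O)[CH:7]=[CH2:2]`

The new bonds are C1-C2 and N8-C7 in `C[CH:1]=[N+:9]=[N-:8].NC(=O)[CH:7]=[CH2:2]>>C[C@@H:1]1[N:9]=[N:8][C@@H:7](C(N)=O)[CH2:2]1`, and no bond breaks outright. The step drawn here, read from left to right, is a 1,3-dipolar cycloaddition of a diazo compound to an alkene.

Take the diazo partner. Its C1 carries a methyl group and one hydrogen and is double-bonded to N9, the middle nitrogen, which has the formal positive charge. N9 is double-bonded in turn to N8, the end nitrogen, which has the formal negative charge and no other neighbour. The alkene partner is a three-carbon chain ending in a primary amide. C7 carries the amide group and one hydrogen; C2 is the methylene end, with two hydrogens. The double bond runs between those two carbons, and the carbonyl oxygen and the amide nitrogen stand outside the bonds that change.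

Now the pairing. C1-C2 forms between the diazo carbon and the methylene end, so the carbon with the methyl group is tied to the alkene carbon that has no substituent. N8-C7 forms between the end nitrogen and the carbon that bears the amide group. C1-N9 drops to a single bond. C2-C7 drops to a single bond.

What comes out is a five-membered ring of C1, N9, N8, C7 and C2, with a double bond between the two nitrogens and no formal charges. C1 now bears the methyl group and a hydrogen, C7 the amide group and a hydrogen, and C2 is a ring methylene joining them. Both C1 and C7 are drawn as stereocentres.

Electronic energies in the gas phase, barriers from the separated molecules; both levels on geometries from B3LYP-D3(BJ)/def2-SVP. At M06-2X/def2-TZVP this step's barrier is 7.8 kcal/mol, at ωB97M-V/def2-TZVP 7.0 kcal/mol: a move by -0.8 kcal/mol. That move has a median of -1.5 kcal/mol in its class (633 steps computed alike) and runs from -2.0 kcal/mol to -0.9 kcal/mol in eight of ten: this step lies over the upper end of that span. Add the class's median to a barrier at M06-2X/def2-TZVP: in eight of ten or more of these steps the sum lay within 0.6 kcal/mol of the barrier at ωB97M-V/def2-TZVP; on a next step of the class allow for as much. Held against this step: the sum, 6.3 kcal/mol, lies 0.7 kcal/mol from the barrier at ωB97M-V/def2-TZVP, 7.0 kcal/mol: outside the allowance.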